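`c1ccc(S/[CH:2]=[CH:8]/[CH:5]=[CH2:6])cc1.FC(F)[CH:7]=[O:1]`

Two bonds have to be made here, C2-C7 and C6-O1, in `c1ccc(S/[CH:2]=[CH:8]/[CH:5]=[CH2:6])cc1.FC(F)[CH:7]=[O:1]>>FC(F)[C@@H:7]1[C@H:2](Sc2ccccc2)[CH:8]=[CH:5][CH2:6][O:1]1`. No bond breaks outright. C7-O1 drops to a single bond, and so do C2-C8 and C5-C6, while C8-C5 rises to a double bond. C2 carries the sulfur with its phenyl ring. C7 carries the difluoromethyl group. C2 joins C7 and C6 joins O1, so a ring closes through C7, C2, C8, C5, C6 and O1. I count six ring atoms in the product.

As drawn, from left to right, this step is a hetero-Diels-Alder reaction of a diene with a heterodienophile.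

Now I fix the structures. The saddle point and the minima on both sides were optimised at B3LYP-D3(BJ)/def2-SVP. At the saddle point, the reacting atoms form a ring of six atoms. The shape there is endo, with the difluoromethyl group as the reference.

Three questions are open. How high is the barrier on these structures? What is the energy of the whole step? What do the two other levels give for the same structures?

Unless something else is named, barriers are counted from the separated molecules and given in electronic energy, in the gas phase, at B3LYP-D3(BJ)/def2-SVP.

I start with the level of the geometry. The calculation gives a 15.0 kcal/mol barrier above the separated molecules, in electronic energy at B3LYP-D3(BJ)/def2-SVP in the gas phase. For the whole step, I note a reaction energy that comes to -31.3 kcal/mol between the separate, relaxed molecules of the two sides, in electronic energy at B3LYP-D3(BJ)/def2-SVP in the gas phase.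

Next I take the other levels one after the other, each as a single point on those same geometries. The first single point, on those geometries, brings a 19.6 kcal/mol barrier above the separated molecules, in electronic energy at PBE0-D3(BJ)/def2-TZVP//B3LYP-D3(BJ)/def2-SVP in the gas phase. The step as a whole carries a reaction energy that comes to -31.6 kcal/mol between the separate, relaxed molecules of the two sides, in electronic energy at PBE0-D3(BJ)/def2-TZVP//B3LYP-D3(BJ)/def2-SVP in the gas phase. I write down the shift at once. Set against B3LYP-D3(BJ)/def2-SVP, PBE0-D3(BJ)/def2-TZVP//B3LYP-D3(BJ)/def2-SVP raises the barrier, counted from the separated molecules, by 4.6 kcal/mol; both barriers are in electronic energy in the gas phase.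

The last single point, on the same geometries, brings a 26.1 kcal/mol barrier above the separated molecules, in electronic energy at ωB97X-D/def2-TZVP//B3LYP-D3(BJ)/def2-SVP in the gas phase. For the whole step, I now have a reaction energy that comes to -27.0 kcal/mol between the separate, relaxed molecules of the two sides, in electronic energy at ωB97X-D/def2-TZVP//B3LYP-D3(BJ)/def2-SVP in the gas phase. One shift remains to note. Set against B3LYP-D3(BJ)/def2-SVP, ωB97X-D/def2-TZVP//B3LYP-D3(BJ)/def2-SVP raises the barrier, counted from the separated molecules, by 11.1 kcal/mol; both barriers are in electronic energy in the gas phase.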